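Where on its path does the saddle point of the step `O=[C:7]1[C:3](=[O:4])[O:8][C:9](C(F)(F)F)=[C:1]1C1CC1>>[O+:4]#[C-:3].O=[C:7]=[C:1](C1CC1)[C:9](C(F)(F)F)=[O:8]` lie, and how does that place stand among the steps of its class?

The bonds that have to be broken are O8-C3 and C3-C7; every other change is a change of order between atoms already joined. As drawn, from left to right, this step is a loss of carbon monoxide from a furan-2,3-dione to an alpha-oxoketene.

The reactant is a five-membered ring made of C7, C3, O8, C9 and C1, and every atom of that ring is free of hydrogen. C3 carries O4 as a carbonyl oxygen and is bonded to the ring oxygen O8 and to C7. C7 carries a carbonyl oxygen of its own, an atom without a label in the drawing, and is bonded to C3 and to C1. The two carbonyl groups therefore stand on neighbouring ring atoms. C9 and C1 are joined by the one carbon-carbon double bond of the ring. C9 bears the trifluoromethyl group, three fluorines on one carbon, and is bonded to O8. C1 bears the cyclopropyl group, attached through one carbon of its three-membered ring, and is bonded to C7.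

The two bonds that break meet at C3. O8-C3 breaks and C3-C7 breaks, and C3 departs from the ring with O4 attached. In that diatomic product C3-O4 rises to a triple bond, drawn with a positive formal charge on O4 and a negative one on C3. What remains of the ring is an open chain of C7, C1, C9 and O8. In this chain C7-C1 rises to a double bond, and C7 still holds its unlabelled oxygen, which makes up the ketene unit. C1-C9 drops to a single bond. O8-C9 rises to a double bond, and O8 is now a carbonyl oxygen on C9.

In the product C1 is bonded to C7, to C9 and to the cyclopropyl group, and C9 is bonded to C1, to O8 and to the trifluoromethyl group. Both groups stay on the atoms that carried them in the reactant, and the three-membered ring stays closed. One molecule has become two.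

How far a bond has come means the share that it has made of its change in Wiberg bond order between the path's two ends; energies are electronic, at B3LYP-D3(BJ)/def2-SVP, in the gas phase, counted from the minimum at the reactant end of the path. The barrier comes to 26.7 kcal/mol, the reaction energy to +15.3 kcal/mol. The saddle point in numbers: O8-C3 2.10 Å (bond order 0.22) and C3-C7 2.03 Å (bond order 0.39). At the saddle point the two breaking bonds have come 67% of their way on the mean; its class, 158 steps computed alike, has a median of 69%, with eight of ten from 65% to 74%: this step lies inside that span. These steps split at their median reaction energy, +18.8 kcal/mol: the less uphill half has its saddle points at a median of 67%, the other half at 72%: in this class the bonds have come less far at the saddle points of the less uphill steps; this step is of the less uphill half. Its class beside two others computed alike, in the order of their median reaction energies; each gives that median and the median of how far the bonds have come at the saddle points: a diimide reduction of an alkyne, 67 steps: -89.5 kcal/mol, 15%; a four-electron ring opening of a 2H-oxete, 209 steps: -27.6 kcal/mol, 48%; this step's class, 158 steps: +18.8 kcal/mol, 69%. Of every 100 steps of this step's class 78 have the bond in O8-C3's place further along at the saddle point, 0 the one in C3-C7's place, and in 22 the two are level or no call can be made; in this step O8-C3 is the further along.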